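`N#C[C:6]1=[CH:10][CH2:3][S:1](=O)(=O)[CH2:5][CH:7]=[CH:8]1>>N#C/[C:6]([CH:10]=[CH2:3])=[CH:8]/[CH:7]=[CH2:5].O=[S:1]=O`

`CC(C)(C)[C:6]1=[CH:10][CH2:3][S:1](=O)(=O)[CH2:5][CH:7]=[CH:8]1>>CC(C)(C)/[C:6]([CH:10]=[CH2:3])=[CH:8]/[CH:7]=[CH2:5].O=[S:1]=O`

The two reactions drawn here belong to one class: read from left to right, each is a cheletropic loss of sulfur dioxide from a 2,7-dihydrothiepine 1,1-dioxide to a hexa-1,3,5-triene whose middle double bond is cis along the chain.

The single change between the two structures is the group on C6: a cyano group in the cyano member, a tert-butyl group in the tert-butyl member. The rest of the drawing is common to both. Each reactant is a seven-membered ring of six carbon atoms and one sulfur atom, S1, which carries two oxygen atoms. Read round the ring from S1, the atoms run C3, C10, C6, C8, C7, C5, and back to S1. In both members C3-S1 and C5-S1 break, and the ring opens at sulfur. C3-C10 rises to a double bond, C6-C8 rises to a double bond, and C7-C5 rises to a double bond. C10-C6 drops to a single bond, and C8-C7 drops to a single bond. The changed group therefore sits on an atom of neither breaking bond: C10 stands between C6 and C3, while C8 and C7 stand between C6 and C5. The products are sulfur dioxide, the same molecule in both members, and an open triene with the chain C3, C10, C6, C8, C7, C5, its third carbon, C6, bearing the group.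

Which barrier is the lower is said only for gaps over 1.0 kcal/mol; the barriers are told in electronic energy, in the gas phase; the energies at both levels rest on the geometries optimised at B3LYP-D3(BJ)/def2-SVP; both members' barriers are counted from the reactant at its lowest located minimum. The cyano member's barrier stands at 20.1 kcal/mol and the tert-butyl member's at 22.1 kcal/mol at B3LYP-D3(BJ)/def2-SVP, a gap of 2.0 kcal/mol with the cyano member as the lower. At B3LYP-D3(BJ)/def2-TZVP, the cyano member has a barrier of 25.1 kcal/mol and the tert-butyl member one of 27.1 kcal/mol; between the two lies a gap of 2.0 kcal/mol, the cyano member being the lower. The cyano member's barrier moves by +5.0 kcal/mol from B3LYP-D3(BJ)/def2-SVP to B3LYP-D3(BJ)/def2-TZVP, the tert-butyl member's by +5.0 kcal/mol; the gap, the tert-butyl member's barrier less the cyano member's, stays at +2.0 kcal/mol: no move, to the tenth. Across 128 counted pairs of 92 reactions in this class, a gap moves by 0.2 kcal/mol in the median where a barrier moves by 4.9 kcal/mol (sizes alone), and by 0.6 kcal/mol or less in eight pairs of ten; the order that is called at B3LYP-D3(BJ)/def2-SVP, in 67 pairs, stands at B3LYP-D3(BJ)/def2-TZVP in 60, is turned round in none and is too close to call in 7; this pair is among those counted. Should a further pair of this class come up, the gap at B3LYP-D3(BJ)/def2-TZVP is estimated as the gap at B3LYP-D3(BJ)/def2-SVP, plus or minus 0.6 kcal/mol in eight cases of ten; a single barrier is another matter: its median move, 4.9 kcal/mol, is at least twice the gap's, 0.2 kcal/mol; these numbers leave aside how near either level comes to the truth. With 0.0 kcal/mol, the move of this pair's gap lies within the 0.6 kcal/mol that eight of ten keep; the cyano member has the lower barrier at B3LYP-D3(BJ)/def2-SVP and at B3LYP-D3(BJ)/def2-TZVP alike: the order holds.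

How often such an estimate holds was counted on some computed cases of the class; for further cases it may hold less often.

With the geometries unchanged, a better level, ωB97M-V/def2-TZVP, gives barriers of 36.9 kcal/mol for the cyano member and 39.2 kcal/mol for the tert-butyl member.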